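Exam question: follow the step `COC(=O)[C@@:4]12[C@](C)(S(C)(=O)=O)C[C@@H:7]([CH:1]=[N:2]1)[N:5]=[N:8]2>>COC(=O)[C:4]1=[N:2][CH:1]=[CH:7]C[C@@]1(C)S(C)(=O)=O.[N:5]#[N:8]` from the reactant end to the product end, and state where its transition state lies and how its bonds change.

Two bonds have to break and none is drawn as forming: C4-N8 and N5-C7. C4 and C7 are the bridgeheads of the reactant, and three bridges of two atoms each join them. One bridge is N2 and C1, another is N8 and N5, and the third is a pair of carbons: a methylene next to C7, and a carbon next to C4 that bears a methyl group and a methylsulfonyl group. C4 also carries the ester group. With C4-N8 and N5-C7 broken, N8 and N5 leave as dinitrogen, and a six-membered ring remains, made of C4, N2, C1, C7 and the two carbons of the third bridge. In that ring C4-N2 rises to a double bond, C1-N2 drops to a single bond and C7-C1 rises to a double bond. N8-N5 is drawn double in the reactant and triple in dinitrogen. The ester group, the methyl group and the methylsulfonyl group keep their places on the ring.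

The step drawn here, read from left to right, is a retro-Diels-Alder loss of dinitrogen from the bicyclic adduct of an azine and an alkene.

For the numbers along the path, unless something else is named, an energy here is an electronic energy at B3LYP-D3(BJ)/def2-SVP in the gas phase, and a barrier is counted from the minimum at the reactant end of the path. By bond order is meant the Wiberg bond order in the IAO basis.

The atoms to watch are C4 and N8 on one side and N5 and C7 on the other. At 4% of the stretch of the path in which the bonds change the electronic energy at B3LYP-D3(BJ)/def2-SVP in the gas phase is 1.6 kcal/mol above the minimum at the reactant end of the path, with C4-N8 at 1.64 Å (bond order 0.81), N5-C7 at 1.57 Å (0.86).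

Where does the transition state lie? The transition state comes at 24% of the stretch of the path in which the bonds change. Judged by how far the bond changes have come, the transition state is early. The step has a barrier in electronic energy above the minimum at the reactant end of the path at B3LYP-D3(BJ)/def2-SVP in the gas phase that comes to 5.1 kcal/mol. Beside it stands a barrier in electronic energy above the minimum at the reactant end of the path at ωB97M-V/def2-TZVP//B3LYP-D3(BJ)/def2-SVP in the gas phase that comes to 8.6 kcal/mol.

Which of the two breaking bonds has come further at the transition state? At the transition state, C4-N8 and N5-C7 are about equally far along. The path has a single stage.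

Do C4-N8 and N5-C7 change together or one after the other? Along the path C4-N8 and N5-C7 change together. Counted bond by bond, C4-N8 reaches half of its change at 33% of the stretch of the path in which the bonds change, and N5-C7 reaches half of its change at 35% of that stretch.

Now look again at C4-N8 and N5-C7. At 26% of the stretch of the path in which the bonds change the electronic energy at B3LYP-D3(BJ)/def2-SVP in the gas phase is 4.9 kcal/mol above the minimum at the reactant end of the path, with C4-N8 at 1.85 Å (bond order 0.55), N5-C7 at 1.79 Å (0.59).

At 26% of that stretch the path is not yet at its end: the energy there lies 46.3 kcal/mol above the minimum at the product end of the path. The calculation gives a reaction energy of -41.4 kcal/mol in electronic energy between the minima at the two ends of the path at B3LYP-D3(BJ)/def2-SVP in the gas phase.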